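I start with what the forecaster could see. It had the drawn structures, the list of bonds that change, the method and the medium. It had no energy, no length and no bond order from any calculation.

The starting molecule is `N[N:2]1[C:5](=O)[CH2:9][CH2:1]1`. I read it atom by atom. It is a ring of four atoms: N2, C5, C9, C1. C5 carries the carbonyl oxygen. N2 carries an amino group outside the ring. C9 and C1 are methylene carbons. The products are `N[N:2]=[CH2:1]` and `O=[C:5]=[CH2:9]`. So the ring is cut across. C1-C9 breaks. N2-C5 breaks. C1-N2 rises to a double bond. C9-C5 rises to a double bond. That much is plain from the drawing. At the saddle point the reacting atoms form a ring of four atoms.

Now the forecaster's line of thought. The forecaster reasoned that the two breaking bonds differ in character. It mistakenly thought the bond between the two saturated carbons would have nothing to stabilise its partial rupture, though the nitrogen on C1 and the carbonyl next to C9 can both do so. The amide-type bond was expected to keep its amide character for long. So C1-C9 should be stretched a long way at the saddle point, and N2-C5 should be lengthened only moderately from its amide value. The forecaster argued that the lone pair of the exocyclic amino group would feed the developing C1-N2 double bond. It thought that this donation would make the climb cheaper. The forecaster judged that opening the small ring would help as well. It reasoned that cutting an amide bond to give two neutral unsaturated fragments would still be costly. The forecaster concluded that averaging one advanced bond with one that had scarcely started should put the saddle point midway.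

On to the calculation, one question at a time. I take the geometry to begin with. How long is the carbon-carbon bond to start from? The optimised ring has C1-C9 measuring 1.55 Å at the reactant end of the path. The saddle point shows C1-C9 measuring 2.45 Å at the transition state. The forecast of 2.15 Å for C1-C9 was 0.30 Å too short.

Next the amide-type bond. Its starting value comes out as N2-C5 measuring 1.38 Å at the reactant end of the path. At the top of the path I find N2-C5 measuring 1.59 Å at the transition state. For this second length, the forecast of 1.75 Å for N2-C5 was 0.16 Å too long.

Is it a true saddle point? The structure has a single imaginary frequency of 611i cm-1. Within that mode, C1-C9 makes up 63% of the stretching of the two breaking bonds in the imaginary mode.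

Now the height. A convention is needed: energies are given in electronic energy at ωB97M-V/def2-TZVP//B3LYP-D3(BJ)/def2-SVP in the gas phase, unless something else is named, and a barrier is counted from the minimum at the reactant end of the path. The climb comes out as a 71.3 kcal/mol barrier in electronic energy above the minimum at the reactant end of the path at ωB97M-V/def2-TZVP//B3LYP-D3(BJ)/def2-SVP in the gas phase. The blind forecast of 38.0 kcal/mol for the barrier in electronic energy above the minimum at the reactant end of the path at ωB97M-V/def2-TZVP//B3LYP-D3(BJ)/def2-SVP in the gas phase was 33.3 kcal/mol too low.

What lies on the far side? The two fragments stand at a reaction energy of 29.1 kcal/mol in electronic energy between the minima at the two ends of the path at ωB97M-V/def2-TZVP//B3LYP-D3(BJ)/def2-SVP in the gas phase.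

How far have the bonds come at the top? One more convention: the charges are IAO charges and the bond orders are of Wiberg's kind, in the IAO basis, at B3LYP-D3(BJ)/def2-SVP. In these terms, C1-C9 stands at 66% of its change in bond order at the transition state, and N2-C5 stands at 39% of its change in bond order. The mean is what I want next: the two breaking bonds have made 52% of their change in bond order on average. On where the saddle point lies, the blind forecast that the transition state would be central holds: the transition state is central.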